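Which bonds change in the step `C[N-:3][N+:4]#[C:8]C(F)(F)F.Clc1cccc([C:5]#[N:2])c1>>C[n:3]1[n:4][c:8](C(F)(F)F)[n:2][c:5]1-c1cccc(Cl)c1`, and how high is its barrier?

In `C[N-:3][N+:4]#[C:8]C(F)(F)F` a methyl group sits on N3, the atom drawn with the negative charge. N3 is bonded to N4, which carries the positive charge and is joined by a triple bond to C8, and C8 bears a trifluoromethyl group. In `Clc1cccc([C:5]#[N:2])c1` the cyano carbon C5 is triply bonded to N2 and sits on a benzene ring, with a chlorine atom meta to the cyano group. N2 is a terminal atom with C5 as its one neighbour. The step drawn here, read from left to right, is a 1,3-dipolar cycloaddition of a nitrile imine to a nitrile.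

The chain N3-N4-C8 has N3 and C8 as its ends, and these two atoms take up the two atoms of the cyano group. Two bonds form: C8-N2 joins the carbon bearing the trifluoromethyl group to the cyano nitrogen, and N3-C5 joins the methylated nitrogen to the cyano carbon. At the saddle point the reacting atoms N3, N4, C8, N2 and C5 form a ring of five atoms. C8-N4 and N2-C5 are triple bonds as drawn in the reactants; each drops to a double bond in the product as drawn with alternating bonds. N4-N3 is drawn as a single bond on both sides.

New in `C[n:3]1[n:4][c:8](C(F)(F)F)[n:2][c:5]1-c1cccc(Cl)c1` is a five-membered triazole ring, in which N3 bears the methyl group, C5 the chlorophenyl ring and C8 the trifluoromethyl group, while N4 and N2 carry no substituent. Both formal charges of the reactant are gone.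

Geometries from B3LYP-D3(BJ)/def2-SVP; on them electronic energies in the gas phase, barriers from the separated molecules. The barrier of this step: 3.9 kcal/mol at B3LYP-D3(BJ)/def2-SVP; 8.6 kcal/mol at ωB97M-V/def2-TZVP; the move, +4.7 kcal/mol. Of its class 32 steps are computed alike: for them that move has a median of +3.8 kcal/mol, and eight of ten lie between +2.6 kcal/mol and +4.9 kcal/mol: this step lies inside that span. The barrier at B3LYP-D3(BJ)/def2-SVP with the class's median added came within 1.2 kcal/mol of the barrier at ωB97M-V/def2-TZVP in eight of ten or more of these steps: allow for as much on a next step of the class. This step's own sum, 7.7 kcal/mol, misses its barrier at ωB97M-V/def2-TZVP by 0.9 kcal/mol: within the allowance; with nothing added the two barriers lie 4.7 kcal/mol apart; this step is itself among the 32 steps counted.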